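`CCC[B:3](CCC)[CH2:1][C:9](C)=[O:6]`

The bond to be made is B3-O6 and the bond to be broken is B3-C1, in the reaction drawn as `CCC[B:3](CCC)[CH2:1][C:9](C)=[O:6]>>CCC[B:3](CCC)[O:6][C:9](C)=[CH2:1]`. The step drawn here, read from left to right, is a 1,3-shift of boron from carbon to oxygen in an alpha-boryl ketone.

Start with the reactant, `CCC[B:3](CCC)[CH2:1][C:9](C)=[O:6]`. B3 carries three carbon groups: two propyl groups and the methylene carbon C1. C1 bears two hydrogens and links B3 to C9. C9 is the ketone carbon, and it holds a methyl group, C1 and a double bond to O6. O6 is bonded to C9 alone, and it stands at the other end of the chain B3, C1, C9, O6. These four atoms are the ones that react. The two propyl groups stay on boron, the methyl group stays on C9, and C1 keeps both of its hydrogens. No hydrogen moves in this step. The molecules on both sides of the arrow are open-chain and neutral, and no atom in either is drawn with a formal charge.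

One bond forms and one breaks, as named at the start. Two further bonds change their drawn order: C1-C9 rises to a double bond, and C9-O6 drops to a single bond. What is new in the product, `[CH2:1]=[C:9](C)[O:6][B:3](CCC)CCC`, is a boron-oxygen bond and a carbon-carbon double bond. B3 now bears O6 in place of C1, O6 now links B3 to C9, and C1 is now a methylene end.

Electronic energies in the gas phase, barriers from the reactant at its lowest located minimum; both levels on geometries from B3LYP-D3(BJ)/def2-SVP. From B3LYP-D3(BJ)/def2-SVP to B3LYP-D3(BJ)/def2-TZVP this step's barrier goes from 10.1 kcal/mol to 11.6 kcal/mol: by +1.5 kcal/mol. Its class, 50 steps computed alike, has a median of +1.4 kcal/mol for that change, with eight of ten from +0.7 kcal/mol to +1.7 kcal/mol: this step lies inside that span. In eight of ten or more of these steps the class's median, added to the barrier at B3LYP-D3(BJ)/def2-SVP, gave the barrier at B3LYP-D3(BJ)/def2-TZVP to within 0.7 kcal/mol: on a next step of the class computed alike allow for that much. On this step itself 10.1 kcal/mol with the median added gives 11.5 kcal/mol, 0.1 kcal/mol from the 11.6 kcal/mol at B3LYP-D3(BJ)/def2-TZVP: within that allowance; with nothing added the two barriers lie 1.5 kcal/mol apart; this step is one of the 50 steps counted.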